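Draw the chloro member first: `Cl[C:4]1=[CH:5][CH:1]=[CH:9]C1.CCC[CH:2]=[O:6]>>CCC[C@@H:2]1[C@@H:9]2C[C@@:4](Cl)([CH:5]=[CH:1]2)[O:6]1`. The diene is `Cl[C:4]1=[CH:5][CH:1]=[CH:9]C1`, a five-membered ring with a chlorine on C4 and only hydrogen on the other diene terminus, C9. A ring methylene links those two carbons. The aldehyde is `CCC[CH:2]=[O:6]`: C2 is its carbonyl carbon and bears the propyl chain, and O6 is its oxygen.

The three other dienes are `C[C:4]1=[CH:5][CH:1]=[CH:9]C1` in the methyl member, `CC[C:4]1=[CH:5][CH:1]=[CH:9]C1` in the ethyl member and `CO[C:4]1=[CH:5][CH:1]=[CH:9]C1` in the methoxy member. The aldehyde stays the same throughout. Only the group on C4 changes, and C4 is itself a carbon that takes a new bond. Sorted by the atom that the group joins to C4, methyl and ethyl go through carbon, methoxy goes through oxygen and chloro goes through chlorine.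

Two bonds form in every member, C9-C2 and C4-O6, and the reacting atoms form a ring of six atoms at the transition state. C2-O6 drops to a single bond, C5-C4 and C9-C1 drop to single bonds, and C1-C5 rises to a double bond. The methoxy product, `CCC[C@H:2]1[O:6][C@:4]2(OC)[CH:5]=[CH:1][C@H:9]1C2`, shows what this does to C4: it ends up bearing both the methoxy oxygen and O6.

The forecaster reasoned that the aldehyde would be the electron-poor partner and that the diene would supply the electrons. It expected that the barrier would go down as the group on C4 pushed more electron density into the diene. It reasoned that C4 would carry a share of positive charge at the transition state, and that a group able to steady that charge would help. The forecaster judged that the methoxy group would be the strongest donor and that it would give the lowest barrier. The forecaster thought that methyl and ethyl would be weaker donors and that their barriers would sit close together. It expected that methyl would come slightly under ethyl because the ethyl group would add a cost near the forming carbon-oxygen bond. The forecaster argued that the chloro group would withdraw electrons and would work against positive charge at C4, and that it would be the worst of the four. The forecaster expected that the barriers would rise in the order methoxy, methyl, ethyl, chloro.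

Now for the climbs themselves. For the numbers, unless the sentence names something else, read every energy as electronic energy at ωB97M-V/def2-TZVP on geometries from B3LYP-D3(BJ)/def2-SVP in the gas phase and every barrier as measured from the separated molecules. Each member's transition state is the exo one; the endo paths are not compared here.

The blind forecast that the barriers would rise in the order the methoxy member, the methyl member, the ethyl member and the chloro member holds as far as the calculation tells them apart: in rising order of the barrier in electronic energy above the separated molecules at ωB97M-V/def2-TZVP//B3LYP-D3(BJ)/def2-SVP in the gas phase: the methoxy member, 16.7 kcal/mol; the methyl member, 19.4 kcal/mol, and the ethyl member, 19.7 kcal/mol, about the same; the chloro member, 22.3 kcal/mol.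

Across the four members that makes a range of 5.6 kcal/mol between the lowest and the highest value of the barrier in electronic energy above the separated molecules at ωB97M-V/def2-TZVP//B3LYP-D3(BJ)/def2-SVP in the gas phase in the series.

On the product side the calculation has a reaction energy of -12.2 kcal/mol in electronic energy between the separate, relaxed molecules of the two sides at ωB97M-V/def2-TZVP//B3LYP-D3(BJ)/def2-SVP in the gas phase for the chloro member. Next to it stands a reaction energy of -13.0 kcal/mol in electronic energy between the separate, relaxed molecules of the two sides at ωB97M-V/def2-TZVP//B3LYP-D3(BJ)/def2-SVP in the gas phase for the methyl member. Then comes a reaction energy of -13.2 kcal/mol in electronic energy between the separate, relaxed molecules of the two sides at ωB97M-V/def2-TZVP//B3LYP-D3(BJ)/def2-SVP in the gas phase for the ethyl member. The fourth entry is a reaction energy of -13.3 kcal/mol in electronic energy between the separate, relaxed molecules of the two sides at ωB97M-V/def2-TZVP//B3LYP-D3(BJ)/def2-SVP in the gas phase for the methoxy member.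

How far have the new bonds come at the top of the climb? For this and for the charges, charges are IAO charges and bond orders are Wiberg bond orders in the IAO basis, at B3LYP-D3(BJ)/def2-SVP. In the optimised structures, the transition state is central in all four members. On the oxygen side of the new ring, in rising order of the length of C4-O6 at the transition state: the chloro member, 2.12 Å, and the ethyl member, 2.12 Å, and the methyl member, 2.13 Å, about the same; the methoxy member, 2.20 Å. The carbon side has a C9-C2 distance of 1.93 Å at the transition state of the chloro member and a C9-C2 distance of 1.95 Å at the transition state of the methyl member. Beside these stand a C9-C2 distance of 1.96 Å at the transition state of the ethyl member and a C9-C2 distance of 1.92 Å at the transition state of the methoxy member. At the transition state of the chloro member, C9-C2 is further along than C4-O6, and C9-C2 is further along than C4-O6 at the transition state of the methyl member. At the transition state of the methoxy member, C9-C2 is further along than C4-O6, and C9-C2 is further along than C4-O6 at the transition state of the ethyl member.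

Charges on the two atoms of the new carbon-oxygen bond come next. At the oxygen, in rising order of the charge on O6 at the transition state: the methoxy member, -0.55 e; the methyl member, -0.51 e, and the chloro member, -0.50 e, and the ethyl member, -0.50 e, about the same. At the ring carbon that holds the varied group, in rising order of the charge on C4 at the transition state: the chloro member, 0.10 e; the ethyl member, 0.16 e, and the methyl member, 0.16 e, about the same; the methoxy member, 0.33 e.

Does the barrier go along with the charge on C4?

Among the four members, in every pair that differs in both, the lower barrier in electronic energy above the separated molecules at ωB97M-V/def2-TZVP//B3LYP-D3(BJ)/def2-SVP in the gas phase goes with the more positive charge on C4 at the transition state.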